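What did the forecaster have in front of it? Only the drawn structures: the open chain `C(CO[CH3:7])N[CH:1]=[O:3]` and the ring `C1CO[CH2:7][C@H:1]([OH:3])N1`, along with the bonds that change. It had no energy, no length and no bond order. The drawing itself says this much. C7 is the methyl carbon on the ether oxygen, and C1 is the formyl carbon on nitrogen. C7-C1 forms, so a six-membered ring closes. C7-H7 breaks, O3-H7 forms, and C1-O3 drops to a single bond.

How high should such a step lie? The forecaster reasoned that the hydrogen would have to pass from C7 to O3 while C7 and C1 are themselves becoming neighbours. It expected a tight four-centre arrangement with poor overlap. The forecaster judged the breaking bond to be an ordinary aliphatic one, and it thought the formamide carbonyl would accept a carbon nucleophile poorly. It saw nothing that could stabilise a charge-separated or radical-like crossing, so it expected a very high barrier, though that premise was mistaken: the oxygen on C7 and the nitrogen on C1 can stabilise a radical or a positive charge on those carbons.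

What should the saddle point look like? The forecaster argued that the strong bond to hydrogen would cost at once and that the new carbon-carbon bond would pay back only late. It therefore expected a ring that is almost closed, with the hydrogen closer to oxygen than to carbon. The crossing, it concluded, should be late.

Now to what has to be known, starting with the geometry. At the saddle point the reacting atoms form a ring of four atoms. The optimised structure has C7-C1 at 2.25 Å at the transition state, against C7-C1 at 1.56 Å at the product end of the path. On that distance, the blind forecast of 2.10 Å for C7-C1 at the transition state was 0.15 Å too short, which counts as a hit. Where does the hydrogen stand? The calculation places O3-H7 at 1.17 Å and C7-H7 at 1.57 Å. The forecast of 1.35 Å for O3-H7 was 0.18 Å too long.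

Lengths alone do not tell how far each bond has come. For that a convention is needed: bond orders are Wiberg bond orders in the IAO basis and charges are IAO charges, at B3LYP-D3(BJ)/def2-SVP. By this count, C7-C1 stands at 29% of its change in bond order at the transition state, while C7-H7 stands at 70% of its change in bond order. Between them, O3-H7 stands at 48% of its change in bond order. Does the carbonyl still count as a double bond? The same analysis assigns it a bond order of 1.14 for C1-O3. Over the whole set, on average the three forming and breaking bonds stand at 49% of their change in bond order. As to the place of the crossing, the blind forecast that the transition state would be late does not hold: the saddle point is central.

What remains is the height, and a height needs a zero and a method: energies are given in electronic energy at ωB97M-V/def2-TZVP//B3LYP-D3(BJ)/def2-SVP in the gas phase, unless something else is named, and a barrier is counted from the minimum at the reactant end of the path. The two ends of the path are separated by a reaction energy in electronic energy between the minima at the two ends of the path at ωB97M-V/def2-TZVP//B3LYP-D3(BJ)/def2-SVP in the gas phase that comes to 12.0 kcal/mol. The climb to the saddle point comes out as an 84.8 kcal/mol barrier in electronic energy above the minimum at the reactant end of the path at ωB97M-V/def2-TZVP//B3LYP-D3(BJ)/def2-SVP in the gas phase. Set against this number, the blind forecast of 64.0 kcal/mol for the barrier in electronic energy above the minimum at the reactant end of the path at ωB97M-V/def2-TZVP//B3LYP-D3(BJ)/def2-SVP in the gas phase was 20.8 kcal/mol too low.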